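Trust only what is drawn, so begin there: `C=C[C:9]#[N+:8][O-:5].C1CC[C:7](=[S:6])C1>>C=C[C:9]1=[N:8][O:5][C:7]2(CCCC2)[S:6]1`. Read the left side atom by atom. The open-chain molecule carries a vinyl group on C9, and nothing else sits on that carbon besides N8. N8 bears a formal positive charge and O5, at the terminus, a formal negative one. The other molecule is a five-membered carbon ring with a thiocarbonyl group. Its carbon C7 has two methylene groups next to it and carries S6 through a double bond. No hydrogen stands on C7 or C9. The vinyl group is drawn alike on both sides.

As drawn, from left to right, this step is a 1,3-dipolar cycloaddition of a nitrile oxide to a thiocarbonyl group.

What must change can be read from the drawing. Two bonds form, C9-S6 and O5-C7. S6-C7 drops to a single bond. C9-N8 goes from triple to double as drawn. In the new ring C9 is bound to S6 and N8, and C7 to S6 and O5, so C7 is shared by both rings. C7 ends with four single bonds, to O5, S6 and two ring carbons.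

Drawings stop at connectivity. Heights and distances have to come from the calculation, so its terms need stating. Unless something else is named, an energy here is an electronic energy at B3LYP-D3(BJ)/def2-SVP in the gas phase, and a barrier is counted from the complex of the two partners. By bond order is meant the Wiberg bond order in the IAO basis, by charge the IAO charge. Along the path the bonds change in one stage.

Where, then, does the transition state lie? The transition state lies at 33% of the stretch of the path in which the bonds change. What do S6 and O5 have to show for it, measured against C9 and C7? At 33% of the stretch of the path in which the bonds change the electronic energy at B3LYP-D3(BJ)/def2-SVP in the gas phase is 8.9 kcal/mol above the complex of the two partners, with C9-S6 at 2.42 Å (bond order 0.29), O5-C7 at 2.37 Å (0.20). How far have the bonds come at that saddle point? Judged by how far the bond changes have come at the transition state, 25% on average (under 40% early, over 60% late), the transition state is early; the per cent of the stretch says where it lies on the way, which is another measure. And what does the climb cost? Computed, the step has a barrier in electronic energy above the complex of the two partners at B3LYP-D3(BJ)/def2-SVP in the gas phase that comes to 8.9 kcal/mol. Beside it stands a barrier in electronic energy above the complex of the two partners at ωB97M-V/def2-TZVP//B3LYP-D3(BJ)/def2-SVP in the gas phase that comes to 10.8 kcal/mol.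

Now press on past the saddle point and test S6 and O5 again: how close do they stand to C9 and C7 near the close of the stretch? At 98% of the stretch of the path in which the bonds change the electronic energy at B3LYP-D3(BJ)/def2-SVP in the gas phase is 26.5 kcal/mol below the complex of the two partners, with C9-S6 at 1.84 Å (bond order 0.98), O5-C7 at 1.56 Å (0.84). The point at 98% of that stretch is not the path's end: its energy stands 3.6 kcal/mol above the minimum at the product end of the path. The calculation assigns the step a reaction energy of -30.1 kcal/mol in electronic energy between the minima at the two ends of the path at B3LYP-D3(BJ)/def2-SVP in the gas phase. For steps of this kind the more reliable ωB97M-V/def2-TZVP puts the reaction energy about 10 kcal/mol lower than B3LYP-D3(BJ)/def2-SVP does, which would make it about -40 kcal/mol for this step.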